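`[CH2:6]=[N+:9]=[N-:5].C/[CH:7]=[CH:8]/C>>C[C@H:7]1[CH2:6][N:9]=[N:5][C@@H:8]1C`
`[CH2:6]=[N+:9]=[N-:5].COB(OC)/[CH:8]=[CH:7]/C>>COB(OC)[C@H:8]1[N:5]=[N:9][CH2:6][C@@H:7]1C`
As drawn, from left to right, either reaction is a 1,3-dipolar cycloaddition of a diazo compound to an alkene.

One swap separates the two: C8 carries a methyl group in the methyl member and a dimethoxyboryl group in the dimethoxyboryl member, with boron bonded straight to C8 and holding two methoxy groups. Everything else is shared. The first partner in both is diazomethane: methylene carbon C6, central N9 with a formal positive charge, terminal N5 with a formal negative charge. The second partner is a trans alkene with its double bond between C7 and C8, and C7 bears a methyl group in both members.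

Two bonds form: C6-C7 and N5-C8. C6-N9 drops to a single bond, and C7-C8 drops to a single bond. Nothing is drawn as breaking outright, and no atom leaves. Note for later: the changed group sits directly on a reacting atom. C8 is the carbon that takes the new bond to N5.

Each product is a five-membered ring running C6, C7, C8, N5, N9 and back to C6, with N5 and N9 drawn double-bonded and no formal charges left. C7 and C8 are stereocentres. The methyl member's ring has methyl groups on C7 and C8; the dimethoxyboryl member's ring has a methyl group on C7 and the boron group on C8.

A barrier means, for both members, the height above the separated molecules; gaps of 1.0 kcal/mol or less are left uncalled; the numbers compared are electronic energies at B3LYP-D3(BJ)/def2-SVP; the geometries come from the gas phase for both media. The barriers in the gas phase are 15.4 kcal/mol for the methyl member and 9.1 kcal/mol for the dimethoxyboryl member; the dimethoxyboryl member's is the lower by 6.3 kcal/mol. In a conductor-like polarizable continuum model of toluene the barrier is 15.9 kcal/mol for the methyl member and 9.6 kcal/mol for the dimethoxyboryl member: the dimethoxyboryl member has the lower barrier, by 6.3 kcal/mol. The change from the gas phase to the conductor-like model of toluene moves the methyl member's barrier by +0.5 kcal/mol and the dimethoxyboryl member's by +0.5 kcal/mol; the gap, the dimethoxyboryl member's barrier less the methyl member's, stays at -6.3 kcal/mol: unchanged to the tenth. Among 121 counted pairs that 138 reactions of the class form, by size, the median move is 0.5 kcal/mol for a barrier and 0.3 kcal/mol for a gap, and eight gaps of ten move by 0.6 kcal/mol or less; among the 101 pairs with a called gap in the gas phase the order is the same in the conductor-like model of toluene for 100, the other way round for none and too close to call for 1; this pair is one of those counted. For a further pair of this class, the gap in the conductor-like model of toluene is estimated as the gap in the gas phase, plus or minus 0.6 kcal/mol in eight cases of ten; a barrier by itself moves by 0.5 kcal/mol in the median, more than a gap (0.3 kcal/mol) but less than twice as far; these numbers are on the change of medium alone, not on how true the continuum model is. Here the gap moves by 0.0 kcal/mol, which is within the allowance of 0.6 kcal/mol; and the order stands: the lower barrier is the dimethoxyboryl member's in the gas phase and in the conductor-like model of toluene.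

How often such an estimate holds was counted on some computed cases of the class; for further cases it may hold less often.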